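Which bonds have to be made and broken, atom by atom, in `Clc1ccc([C:2]#[N+:1][S-:4])cc1.C[C:9](C)=[CH2:7]>>C[C:9]1(C)[S:4][N:1]=[C:2](c2ccc(Cl)cc2)[CH2:7]1`?

As drawn, from left to right, this step is a 1,3-dipolar cycloaddition of a nitrile sulfide to an alkene. Two bonds have to be made, C2-C7 and S4-C9. As drawn, neither side loses a link between atoms outright: the triple bond C2-N1 drops to a double bond, and the double bond C7-C9 drops to a single bond.

Let us take the left side slowly. The nitrile sulfide is a chain that runs from an aryl ring through C2 and N1 to S4, with a formal positive charge on N1 and a formal negative charge on S4. Its aryl group is a phenyl ring that carries chlorine para to C2. The partner is isobutene: C7 is its methylene end, with two hydrogens, and C9 is the other alkene carbon, with two methyl groups.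

Now the right side. It is one neutral molecule built on a five-membered ring of C2, N1, S4, C9 and C7, and the formal charges are gone. S4 is bonded to the carbon with the two methyl groups, and C2, still bearing the aryl group, is bonded to the methylene carbon.

One set of geometries, optimised at B3LYP-D3(BJ)/def2-SVP, serves both levels; electronic energies in the gas phase are used throughout; a reaction energy is the difference between the separate, relaxed molecules of the two sides. From B3LYP-D3(BJ)/def2-SVP to ωB97M-V/def2-TZVP this step's reaction energy goes from -44.3 kcal/mol to -51.9 kcal/mol: the reaction energy shifts by -7.6 kcal/mol. For this class (792 counted steps), the shift has a median of -7.6 kcal/mol, eight of ten from -9.4 kcal/mol to -6.3 kcal/mol; among those counted, this step lies inside that span. For a further step in this class, the class's rule gives its reaction energy at ωB97M-V/def2-TZVP as the one at B3LYP-D3(BJ)/def2-SVP less 7.6 kcal/mol, with a margin of 1.8 kcal/mol (how far the span above reaches from its median); such a margin covers the move from one level to the other and says nothing of the error left at the second. On this step -44.3 kcal/mol less 7.6 kcal/mol gives -51.9 kcal/mol, which is the value computed at ωB97M-V/def2-TZVP to the tenth.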